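The bonds to make in `Fc1c(F)c(F)c([C:5]#[N+:2][S-:7])c(F)c1F.C[C:4]#[C:6]Br>>C[c:4]1[s:7][n:2][c:5](-c2c(F)c(F)c(F)c(F)c2F)[c:6]1Br` are C5-C6 and S7-C4, and no bond is drawn as broken. Start on the left, with the nitrile sulfide. It is a chain of three atoms: C5, N2 and S7. C5 carries a benzene ring with five fluorines and is joined to N2 by a triple bond. N2 bears the formal plus charge and S7 the formal minus charge. The partner is a small alkyne. C4 and C6 share its triple bond, C4 carries a methyl group, and C6 carries bromine.

Now look across the arrow. The drawn product has a five-membered ring with sulfur and nitrogen bonded to each other. In that ring S7 is bonded to N2 and C4, and C6 is bonded to C4 and C5. The methyl group stays on C4, the bromine stays on C6, and the fluorinated ring stays on C5. C5-N2 and C6-C4 are triple bonds on the left and ring bonds on the right.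

As drawn, from left to right, this step is a 1,3-dipolar cycloaddition of a nitrile sulfide to an alkyne.

Anyone planning to make this ring wants to know what the climb costs and what the atoms are doing along the way. One note on the numbers: what follows is electronic energy at B3LYP-D3(BJ)/def2-SVP in the gas phase wherever nothing else is named, with each barrier counted from the complex of the two partners. Also, the bond orders are of Wiberg's kind, in the IAO basis and the charges are IAO charges.

Where on the path does the transition state lie? The transition state comes at 21% of the stretch of the path in which the bonds change, and judged by how far the bond changes have come, the transition state is early.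

How high is the climb to it? The calculation gives a barrier of 17.3 kcal/mol in electronic energy above the complex of the two partners at B3LYP-D3(BJ)/def2-SVP in the gas phase. Beside that stands a barrier of 18.5 kcal/mol in electronic energy above the complex of the two partners at ωB97M-V/def2-TZVP//B3LYP-D3(BJ)/def2-SVP in the gas phase. Along the path the bonds change in one stage.

How long are C5-C6 and S7-C4 as the path goes on? 25% into the stretch of the path in which the bonds change, the electronic energy at B3LYP-D3(BJ)/def2-SVP in the gas phase stands at 17.0 kcal/mol above the complex of the two partners; C5-C6 is 2.29 Å long (bond order 0.26), S7-C4 is 2.72 Å long (0.26).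

Stay with the same four atoms, C5 and C6, S7 and C4: 75% into that stretch the energy stands at -34.1 kcal/mol; C5-C6 is 1.54 Å long (bond order 1.05), S7-C4 is 2.21 Å long (0.88).

The point at 75% of that stretch is not the path's end: its energy stands 39.6 kcal/mol above the minimum at the product end of the path. The step as a whole comes out at a reaction energy of -73.7 kcal/mol in electronic energy between the minima at the two ends of the path at B3LYP-D3(BJ)/def2-SVP in the gas phase. B3LYP-D3(BJ)/def2-SVP puts this step's reaction energy too high: on the same geometries ωB97M-V/def2-TZVP gives -85.6 kcal/mol.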